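I read the drawing: `C[C:2](C)(/[CH:1]=[CH:8]/CC#N)[O:9][C:5](C(F)(F)F)=[NH:4]>>C[C:2](C)=[CH:1][C@@H:8](CC#N)[NH:4][C:5](C(F)(F)F)=[O:9]`. C2 carries two methyl groups and O9. C5 carries the trifluoromethyl group, O9 and N4. C8 carries a cyanomethyl group. C1 stands between C2 and C8.

As drawn, from left to right, this step is a [3,3]-sigmatropic rearrangement of an allylic imidate to an amide (the Overman type).

I fix the bond changes now. N4-C8 forms. O9-C2 breaks. C5-O9 rises to a double bond. C2-C1 rises to a double bond. N4-C5 drops to a single bond. C1-C8 drops to a single bond. At the transition state the reacting atoms form a ring of six atoms, in a chair.

Next comes the forecaster's reasoning, made from the structures alone. The forecaster reasoned that the breaking bond at the tertiary C2 should be weak. It thought that positive character developing at C2 would be stabilised. The forecaster expected the trifluoromethyl group to make that bond easier to ionise. The forecaster judged that the cyanomethyl group would have little net effect. The forecaster thought that the gas phase would give the polarised transition state no help from a solvent. From these points the forecaster guessed one figure for the barrier.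

The end of the path got its own reasoning. The forecaster reasoned that the imidate would trade its carbon-nitrogen double bond for the strong carbon-oxygen double bond of the amide. It expected a further gain from the more substituted alkene. It judged that the exchange would be strongly exothermic, and that the trifluoromethyl group would alter this only slightly.

Now I need an energy. Here the level is ωB97M-V/def2-TZVP//B3LYP-D3(BJ)/def2-SVP in the gas phase, energies are told in electronic energy and a barrier is measured from the reactant at its lowest located minimum, save where something else is named.

How high is the saddle point? The calculation gives a barrier that comes to 31.2 kcal/mol above the reactant at its lowest located minimum, in electronic energy at ωB97M-V/def2-TZVP//B3LYP-D3(BJ)/def2-SVP in the gas phase.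

The blind forecast of 24.0 kcal/mol for the barrier in electronic energy above the reactant at its lowest located minimum at ωB97M-V/def2-TZVP//B3LYP-D3(BJ)/def2-SVP in the gas phase proved 7.2 kcal/mol too low.

I keep the geometries and change the method. One set of structures, the saddle point and the minima on both sides as optimised at B3LYP-D3(BJ)/def2-SVP, gives a barrier in electronic energy above the reactant at its lowest located minimum in the gas phase of 25.4 kcal/mol at B3LYP-D3(BJ)/def2-SVP, 23.8 kcal/mol at B3LYP-D3(BJ)/def2-TZVP, 32.5 kcal/mol at M06-2X/6-311+G(d,p), 33.5 kcal/mol at M06-2X/def2-TZVP and 31.2 kcal/mol at ωB97M-V/def2-TZVP.

I take the shifts one at a time. Set against B3LYP-D3(BJ)/def2-SVP, B3LYP-D3(BJ)/def2-TZVP//B3LYP-D3(BJ)/def2-SVP lowers the barrier, counted from the reactant at its lowest located minimum, by 1.6 kcal/mol; both barriers are in electronic energy in the gas phase.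

Next, set against B3LYP-D3(BJ)/def2-SVP, M06-2X/6-311+G(d,p)//B3LYP-D3(BJ)/def2-SVP raises the barrier, counted from the reactant at its lowest located minimum, by 7.1 kcal/mol; both barriers are in electronic energy in the gas phase.

Then, set against B3LYP-D3(BJ)/def2-SVP, M06-2X/def2-TZVP//B3LYP-D3(BJ)/def2-SVP raises the barrier, counted from the reactant at its lowest located minimum, by 8.1 kcal/mol; both barriers are in electronic energy in the gas phase.

I add the continuum media last. At B3LYP-D3(BJ)/def2-SVP, in electronic energy, a conductor-like polarizable continuum model of acetonitrile in place of the gas phase lowers the barrier, counted from the reactant at its lowest located minimum, by 2.6 kcal/mol.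

I swap the model and keep the solvent: at B3LYP-D3(BJ)/def2-SVP, in electronic energy, the SMD (solvation model based on density) continuum model of acetonitrile in place of the gas phase lowers the barrier, counted from the reactant at its lowest located minimum, by 2.9 kcal/mol.

I turn to the other solvent. At B3LYP-D3(BJ)/def2-SVP, in electronic energy, a conductor-like polarizable continuum model of toluene in place of the gas phase lowers the barrier, counted from the reactant at its lowest located minimum, by 1.5 kcal/mol.

Its second model comes next: at B3LYP-D3(BJ)/def2-SVP, in electronic energy, the SMD (solvation model based on density) continuum model of toluene in place of the gas phase lowers the barrier, counted from the reactant at its lowest located minimum, by 1.5 kcal/mol.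

Where does the step lead? The path ends with a reaction energy of -16.8 kcal/mol between the minima at the two ends of the path, in electronic energy at ωB97M-V/def2-TZVP//B3LYP-D3(BJ)/def2-SVP in the gas phase.

I also note a reaction energy of -20.4 kcal/mol between the minima at the two ends of the path, in electronic energy at B3LYP-D3(BJ)/def2-SVP in the gas phase.

The calculation adds a reaction energy of -19.2 kcal/mol between the reactant and the product, each at its lowest located minimum, in electronic energy at ωB97M-V/def2-TZVP//B3LYP-D3(BJ)/def2-SVP in the gas phase.

The blind forecast of -20.0 kcal/mol for the reaction energy in electronic energy between the reactant and the product, each at its lowest located minimum at ωB97M-V/def2-TZVP//B3LYP-D3(BJ)/def2-SVP in the gas phase proved 0.8 kcal/mol too low, which counts as a hit.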